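`C/[CH:3]=[CH:10]/OC(F)(F)F.CC(C)[C:5](=[O:9])[O:1][OH:4]`

Two carbons joined by a double bond carry the reaction. C3 bears a methyl group and a hydrogen, while C10 bears a hydrogen and the oxygen of a trifluoromethoxy group. In the partner, O4 carries H4 and is bonded to O1. O1 is bonded to C5, which also bears the carbonyl oxygen O9 and an isopropyl group. The reaction as drawn is `C/[CH:3]=[CH:10]/OC(F)(F)F.CC(C)[C:5](=[O:9])[O:1][OH:4]>>C[C@@H:3]1[C@@H:10](OC(F)(F)F)[O:4]1.CC(C)[C:5]([OH:9])=[O:1]`. As drawn, from left to right, this step is an epoxidation of an alkene by a peracid (the Prilezhaev reaction).

C3-O4 and C10-O4 form, and O4-O1 breaks. O4-H4 breaks as well, and H4-O9 forms. C3-C10 drops to a single bond, C5-O9 drops to a single bond, and O1-C5 rises to a double bond. The product `C[C@H]1O[C@@H]1OC(F)(F)F` holds a three-membered ring, and the peracid has become the acid `CC(C)C(=O)O`.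

How high is the saddle point of this step? From which starting point is that height counted, and how far does the number move when the level changes on the same geometries? Where does the step end?

What follows is electronic energy at ωB97M-V/def2-TZVP on geometries from B3LYP-D3(BJ)/def2-SVP in the gas phase wherever nothing else is named, with each barrier counted from the separated molecules. On that footing, the saddle point carries a barrier of 24.5 kcal/mol above the separated molecules, in electronic energy at ωB97M-V/def2-TZVP//B3LYP-D3(BJ)/def2-SVP in the gas phase. Beside the separated molecules stands a second starting point, the complex of the two partners at the reactant end of the path. From that minimum, the same saddle point carries a barrier of 29.4 kcal/mol above the complex of the two partners, in electronic energy at ωB97M-V/def2-TZVP//B3LYP-D3(BJ)/def2-SVP in the gas phase.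

How far apart do the two zeros lie at the level of the geometries? Counted from the complex of the two partners the barrier in electronic energy at B3LYP-D3(BJ)/def2-SVP in the gas phase is 7.9 kcal/mol higher than counted from the separated molecules. One caution: in a basis of this size each partner borrows the other's basis functions once the two are close, which lowers the complex and the transition state by a few kcal/mol against the separated molecules (basis-set superposition).

The structures now stay fixed, and only the level changes. Level after level on the same structures (the saddle point and the minima on both sides, from B3LYP-D3(BJ)/def2-SVP), the barrier in electronic energy above the separated molecules in the gas phase reads 12.1 kcal/mol at B3LYP-D3(BJ)/def2-SVP, 10.8 kcal/mol at B3LYP-D3(BJ)/6-31G(d), 26.6 kcal/mol at M06-2X/6-311+G(d,p), 28.7 kcal/mol at M06-2X/def2-TZVP and 24.5 kcal/mol at ωB97M-V/def2-TZVP. Set against the geometry's own level, in electronic energy in the gas phase, the change from B3LYP-D3(BJ)/def2-SVP to B3LYP-D3(BJ)/6-31G(d)//B3LYP-D3(BJ)/def2-SVP lowers the barrier, counted from the separated molecules, by 1.3 kcal/mol. Next, in electronic energy in the gas phase, the change from B3LYP-D3(BJ)/def2-SVP to M06-2X/6-311+G(d,p)//B3LYP-D3(BJ)/def2-SVP raises the barrier, counted from the separated molecules, by 14.5 kcal/mol. In the same comparison, in electronic energy in the gas phase, the change from B3LYP-D3(BJ)/def2-SVP to M06-2X/def2-TZVP//B3LYP-D3(BJ)/def2-SVP raises the barrier, counted from the separated molecules, by 16.6 kcal/mol.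

What remains is the end of the path. The step shows a -53.4 kcal/mol reaction energy between the minima at the two ends of the path, in electronic energy at B3LYP-D3(BJ)/def2-SVP in the gas phase. The path has a -54.5 kcal/mol reaction energy between the minima at the two ends of the path, in electronic energy at ωB97M-V/def2-TZVP//B3LYP-D3(BJ)/def2-SVP in the gas phase.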